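What does this nitrile ylide make with acetaldehyde, and which bonds does that take?

Start with the drawing: `Fc1ccc([C:5]#[N+:8][CH2-:1])cc1.C[CH:2]=[O:6]>>C[C@H:2]1[C:5](c2ccc(F)cc2)=[N:8][CH2:1][O:6]1`.

As drawn, from left to right, this step is a 1,3-dipolar cycloaddition of a nitrile ylide to a carbonyl group.

Look at what sits on the reacting atoms. In the ylide, C5 carries a para-fluorophenyl ring and is triply bonded to N8, which bears the formal positive charge. N8 is bonded in turn to C1, a methylene end with the formal negative charge. The other molecule is acetaldehyde: C2 is its carbonyl carbon, with a methyl group and a hydrogen on it, and O6 is its carbonyl oxygen.

The product side holds a single molecule, a five-membered ring whose atoms are, in sequence, C2, C5, N8, C1 and O6. Two bonds form, one at each end of the ylide's three-atom chain: C5-C2 is a new bond from the aryl-bearing carbon to the carbonyl carbon, and C1-O6 is a new bond from the methylene end to the carbonyl oxygen. C2-O6 drops to a single bond. The triple bond of the ylide appears on the product side as a carbon-nitrogen double bond, the one double bond of the ring. The product carries no formal charges. C2 is a stereocentre in the product, and the drawing gives one of its two mirror forms.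

The class is one in which two molecules become one; each reaction energy is the difference between the separate, relaxed molecules of the two sides: what the product side has, less what the reactant side has; geometries, harmonic frequencies and energies are all computed at B3LYP-D3(BJ)/def2-SVP in the gas phase; 298.15 K, every species an ideal gas at 1 atm.

In electronic energy the reaction energy is -55.9 kcal/mol, in free energy -36.2 kcal/mol: this step's correction comes to +19.7 kcal/mol.

Two molecules end as one, so free motion has turned into vibration: the entropy term alone comes to +15.1 kcal/mol; beside the entropy term stands +4.6 kcal/mol of zero-point energy and thermal enthalpy.

Over 22,021 computed steps of every class in which two molecules become one (up to 28 non-hydrogen atoms), the median correction is +18.1 kcal/mol, four in five from +16.1 kcal/mol to +19.7 kcal/mol; for a similar step of a class not counted here: add 18.1 kcal/mol to its electronic reaction energy; margin 2.0 kcal/mol. The margin is too narrow for some kinds of joining, though, whose correction is only about 15 kcal/mol.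

The 51 steps counted for this class have their median correction at +19.9 kcal/mol, and four in five of the corrections lie between +18.4 kcal/mol and +20.6 kcal/mol; this step lies inside that range.

To estimate the reaction energy in free energy of a further step of this class, add 19.9 kcal/mol to its electronic reaction energy and allow 1.5 kcal/mol, that range's farthest reach from its median; neither margin says how accurate a reaction energy is at this level: each measures the spread of the correction.

This step by the coarser rule: -37.8 kcal/mol, against -36.2 kcal/mol from the calculation, a gap of 1.6 kcal/mol, inside that rule's margin of 2.0 kcal/mol.

With the class's median instead, -55.9 kcal/mol plus 19.9 kcal/mol makes -36.0 kcal/mol, 0.2 kcal/mol away from the computed -36.2 kcal/mol, inside the class's margin of 1.5 kcal/mol; on this step the class's rule is the closer of the two.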